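Exam question: trace the reaction `C[C:2](C)=[N+:9]=[N-:7].FC(F)(F)[N:3]=[CH2:6]>>C[C:2]1(C)[N:9]=[N:7][N:3](C(F)(F)F)[CH2:6]1` from its reactant end to its product end, bond by bond, and state where its barrier lies.

Answer: at the reactant end of the path stand two molecules with no bond between them. One is `C[C:2](C)=[N+:9]=[N-:7]`. Its carbon C2 carries two methyl groups and a double bond to N9; N9 holds a formal positive charge and has a double bond to the terminal atom N7, which holds a formal negative charge. The other is `FC(F)(F)[N:3]=[CH2:6]`. Its methylene carbon C6 has a double bond to N3, and N3 carries the trifluoromethyl group. As drawn, from left to right, this step is a 1,3-dipolar cycloaddition of a diazo compound to an imine. The product is `C[C:2]1(C)[N:9]=[N:7][N:3](C(F)(F)F)[CH2:6]1`, a ring of five atoms, with C2, N9, N7, N3 and C6 in that order around it, and it carries no formal charges. Reading the two sides of the arrow against each other, C2 and C6 are unbonded on the left and bonded on the right, and the same is true of N7 and N3. Two bonds form, C2-C6 and N7-N3. C2-N9 drops to a single bond, and C6-N3 drops to a single bond. N9 and N7 are drawn with a double bond on both sides of the arrow.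

What stays open is how these changes are spaced along the path and how high the path climbs. The path has a single stage. For the energies from here on, unless something else is named, an energy here is an electronic energy at B3LYP-D3(BJ)/def2-SVP in the gas phase, and a barrier is counted from the complex of the two partners. For the bonds, the bond orders are of Wiberg's kind, in the IAO basis.

The atoms to watch are C2 and C6, and N7 and N3. 26% into the stretch of the path in which the bonds change, the electronic energy at B3LYP-D3(BJ)/def2-SVP in the gas phase stands at 5.7 kcal/mol above the complex of the two partners; C2-C6 is 2.18 Å long (bond order 0.32), N7-N3 is 2.48 Å long (0.13).

Where does the transition state lie? The transition state lies at 35% of the stretch of the path in which the bonds change. How high is it? The calculation finds a 6.5 kcal/mol barrier in electronic energy above the complex of the two partners at B3LYP-D3(BJ)/def2-SVP in the gas phase. Beside it stands a 5.9 kcal/mol barrier in electronic energy above the complex of the two partners at ωB97M-V/def2-TZVP//B3LYP-D3(BJ)/def2-SVP in the gas phase.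

How far have the two new bonds come at that point? The two forming bonds have made 31% of their change in bond order at the transition state, on average: by that measure (under 40% early, over 60% late) it is early; where it lies on the way, in per cent of the stretch, is another measure. Which of them has come further? At the transition state, C2-C6 is further along than N7-N3.

Do C2-C6 and N7-N3 change together or one after the other? Along the path N7-N3 lags behind C2-C6. For the carbon-carbon bond, C2-C6 is half changed at 37% of the stretch of the path in which the bonds change; for the nitrogen-nitrogen bond, N7-N3 is half changed at 66% of that stretch.

Now return to the atoms C2, C6, N7 and N3. 50% into the stretch of the path in which the bonds change, the electronic energy at B3LYP-D3(BJ)/def2-SVP in the gas phase stands at 2.1 kcal/mol above the complex of the two partners; C2-C6 is 1.78 Å long (bond order 0.74), N7-N3 is 2.25 Å long (0.37). At 50% of that stretch the path is not yet at its end: the energy there lies 26.9 kcal/mol above the minimum at the product end of the path. In the calculation, the step has a -24.8 kcal/mol reaction energy in electronic energy between the minima at the two ends of the path at B3LYP-D3(BJ)/def2-SVP in the gas phase.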